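What does it take to open this four-membered ring, how high is the barrier, and how much does that number depend on the level of theory?

Start with the bonds, read off the step as drawn, `CO[C:6]1=[N:2][C@H:8](c2ccc(C)cc2)[CH2:1]1>>CO[C:6](/[N:2]=[CH:8]\c1ccc(C)cc1)=[CH2:1]`: C1-C8 breaks, C1-C6 rises to a double bond, N2-C8 rises to a double bond, and C6-N2 drops to a single bond. Now look at where the atoms sit. On the left, C6, N2, C8 and C1 make up a ring of four atoms, with a double bond between C6 and N2. C6 carries the methoxy group, C8 carries one hydrogen and the aryl ring with its methyl group, and C1 is a methylene. On the right the ring is gone. The methylene end C1 is doubly bonded to C6, which keeps the methoxy group, and N2 links C6 to C8 in an open chain. The ring bond between C1 and C8 is the one bond lost, so the other three bonds only change their order. The step drawn here, read from left to right, is a four-electron ring opening of a 1-azetine.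

The saddle point between these two structures and the minima on both sides were optimised at B3LYP-D3(BJ)/def2-SVP, and every other level is a single point on those geometries. That leaves three questions. How high does the saddle point stand above the ring? How far does that number differ from level to level? What energy lies between the two sides? For the energies, what follows is electronic energy at B3LYP-D3(BJ)/def2-SVP in the gas phase wherever nothing else is named, with each barrier counted from the reactant at its lowest located minimum.

Take the shifts before the barriers themselves, beginning with the level whose name stands closest to that of the geometry. In electronic energy in the gas phase, the change from B3LYP-D3(BJ)/def2-SVP to B3LYP/6-31G(d)//B3LYP-D3(BJ)/def2-SVP raises the barrier, counted from the reactant at its lowest located minimum, by 1.8 kcal/mol. For the next level, in electronic energy in the gas phase, the change from B3LYP-D3(BJ)/def2-SVP to M06-2X/6-311+G(d,p)//B3LYP-D3(BJ)/def2-SVP raises the barrier, counted from the reactant at its lowest located minimum, by 5.5 kcal/mol. Two levels remain. In electronic energy in the gas phase, the change from B3LYP-D3(BJ)/def2-SVP to ωB97M-V/def2-TZVP//B3LYP-D3(BJ)/def2-SVP raises the barrier, counted from the reactant at its lowest located minimum, by 5.8 kcal/mol. And in electronic energy in the gas phase, the change from B3LYP-D3(BJ)/def2-SVP to ωB97X-D/def2-TZVP//B3LYP-D3(BJ)/def2-SVP raises the barrier, counted from the reactant at its lowest located minimum, by 6.5 kcal/mol.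

Now the barriers, in the same order, with the geometry's own level at the head of the line. For opening the ring, the calculation gives a barrier of 36.3 kcal/mol in electronic energy above the reactant at its lowest located minimum at B3LYP-D3(BJ)/def2-SVP in the gas phase. Next in line stands a barrier of 38.1 kcal/mol in electronic energy above the reactant at its lowest located minimum at B3LYP/6-31G(d)//B3LYP-D3(BJ)/def2-SVP in the gas phase. The level after that assigns the step a barrier of 41.8 kcal/mol in electronic energy above the reactant at its lowest located minimum at M06-2X/6-311+G(d,p)//B3LYP-D3(BJ)/def2-SVP in the gas phase. Then comes a barrier of 42.1 kcal/mol in electronic energy above the reactant at its lowest located minimum at ωB97M-V/def2-TZVP//B3LYP-D3(BJ)/def2-SVP in the gas phase. The line closes with a barrier of 42.9 kcal/mol in electronic energy above the reactant at its lowest located minimum at ωB97X-D/def2-TZVP//B3LYP-D3(BJ)/def2-SVP in the gas phase.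

That leaves the third question, on the ring and the open chain as molecules of their own, `COC1=N[C@H](c2ccc(C)cc2)C1` and `C=C(/N=C\c1ccc(C)cc1)OC`. The geometry's own level assigns them a 1.7 kcal/mol reaction energy in electronic energy between the separate, relaxed molecules of the two sides at B3LYP-D3(BJ)/def2-SVP in the gas phase. Next in line stands a 4.3 kcal/mol reaction energy in electronic energy between the separate, relaxed molecules of the two sides at B3LYP/6-31G(d)//B3LYP-D3(BJ)/def2-SVP in the gas phase. The level after that gives a 6.3 kcal/mol reaction energy in electronic energy between the separate, relaxed molecules of the two sides at M06-2X/6-311+G(d,p)//B3LYP-D3(BJ)/def2-SVP in the gas phase. Then comes a 7.5 kcal/mol reaction energy in electronic energy between the separate, relaxed molecules of the two sides at ωB97M-V/def2-TZVP//B3LYP-D3(BJ)/def2-SVP in the gas phase. The line closes with a 7.8 kcal/mol reaction energy in electronic energy between the separate, relaxed molecules of the two sides at ωB97X-D/def2-TZVP//B3LYP-D3(BJ)/def2-SVP in the gas phase.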